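Which bonds have to be made and broken to take `[N-:6]=[N+:3]=[O:1].COc1ccc([C:7]#[CH:5])cc1>>COc1ccc(-[c:7]2[n:6][n:3][o:1][cH:5]2)cc1` from left to right?

The step drawn here, read from left to right, is a 1,3-dipolar cycloaddition of nitrous oxide to an alkyne.

O1-C5 and N6-C7 are the two bonds that form, and they join the two ends of one molecule to the two carbons of the other. Nitrous oxide is a chain of three atoms, O1, N3 and N6, drawn with two double bonds, a formal positive charge on N3 in the middle and a formal negative charge on N6. The other molecule is a terminal alkyne with its triple bond between C5 and C7: C5 bears a hydrogen, and C7 bears a benzene ring with a methoxy group in the para position. The new O1-C5 bond puts oxygen on the carbon with the hydrogen, and the new N6-C7 bond puts nitrogen on the carbon with the benzene ring. Among the bonds already present, O1-N3 drops to a single bond, and C5-C7 is drawn as a double bond in the product. That product is a five-membered ring of C7, N6, N3, O1 and C5, drawn with no formal charges.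

A solvent model enters by single points alone, on the geometries optimised in the gas phase; one level serves throughout, B3LYP-D3(BJ)/def2-SVP, and the energies are electronic; the zero of every barrier is the separated molecules.

For this step a barrier of 24.2 kcal/mol in the gas phase stands beside one of 26.3 kcal/mol in a conductor-like polarizable continuum model of acetonitrile: a change of +2.1 kcal/mol.

In the class as counted, 99 steps, the same change of medium shifts the barrier by +1.7 kcal/mol in the median, and by +1.3 kcal/mol to +2.3 kcal/mol in eight of ten; this step, itself counted, lies within that span.

With a further step of the class in view, add 1.7 kcal/mol to its barrier in the gas phase to estimate the one in the conductor-like model of acetonitrile; the margin on that is 0.6 kcal/mol (so far does the span reach from its median); the margin tells how well the one medium's barrier can stand in for the other's, nothing on the continuum model's accuracy.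

Taking this step as the case, 24.2 kcal/mol plus 1.7 kcal/mol is 25.9 kcal/mol; the barrier computed in the conductor-like model of acetonitrile is 26.3 kcal/mol, so that 0.4 kcal/mol lies between the two, inside the margin; with nothing added the gap would be 2.1 kcal/mol.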